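The forecaster thought first of a negative charge gathered on a methylene end. Let us put the step on the board: `[CH:6]#[N+:5][CH2-:9].C[Si](C)(C)CC[C:4]#[CH:8]>>C[Si](C)(C)CC[C:4]1=[CH:8][CH2:9][N:5]=[CH:6]1`. As drawn, from left to right, this step is a 1,3-dipolar cycloaddition of a nitrile ylide to an alkyne. Partner A is `[CH:6]#[N+:5][CH2-:9]`, which bears N5, C6 and C9, and partner B is `[CH:8]#[C:4]CC[Si](C)(C)C`, which bears C4 and C8.

We read the drawing slowly. In partner A, N5 carries a formal positive charge, with a triple bond to C6 and a single bond to C9, and C9 carries the formal negative charge. In partner B, C4 and C8 share a triple bond; C8 is the terminal carbon, and C4 bears the chain that ends in the trimethylsilyl group. Two bonds form, C6-C4 and C9-C8. The product ring has five members. In the product, C4 and C8 share a double bond, N5 and C6 share a double bond, and C9 is a ring methylene.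

From the drawing the forecaster reasoned that the filled orbital of the ylide would be largest at C9, which is probably mistaken, since in a simple nitrile ylide it is usually largest at the nitrile carbon, C6. It expected that orbital to interact chiefly with the empty orbital of the alkyne. The forecaster judged the alkyne to be unactivated, and it thought the remote silyl chain would polarize the triple bond only slightly. C8 should be the somewhat better acceptor and the more open site. On the same premise about the filled orbital, C6 was thought to be the less nucleophilic end of the ylide, though it is probably the more nucleophilic one. C9-C8 should therefore be the shorter forming bond at the transition state, and C6-C4 should be the longer one. For the height of the climb, the forecaster reasoned that nitrile ylides would be among the most reactive dipoles, and that bending the linear nitrile end would be inexpensive. It concluded with a single figure for the barrier above the complex. The forecaster argued that a strongly exergonic step should pass through an early transition state with long forming bonds.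

Now we turn to the calculation and begin at the saddle point. The optimised structure has a single imaginary frequency of 418i cm-1, and the path has a single stage. We take the bond between the nitrile carbon and the substituted alkyne carbon and find C6-C4 at 2.46 Å at the transition state. The forecast of 2.60 Å for C6-C4 came out 0.14 Å too long, which counts as a hit. Moving across to the methylene end, we find C9-C8 at 2.43 Å. The forecast of 2.20 Å for C9-C8 came out 0.23 Å too short. On to the finished ring, where we read C6-C4 at 1.48 Å at the product end of the path and C9-C8 at 1.50 Å.

For the next question we need a measure of bonding: the bond orders are of Wiberg's kind, in the IAO basis and the charges are IAO charges, at B3LYP-D3(BJ)/def2-SVP. At the saddle point we read C6-C4 with a bond order of 0.21 at the transition state and C9-C8 with a bond order of 0.23. Elsewhere in the same structure stand C4-C8 with a bond order of 2.64 and N5-C9 with a bond order of 1.48. C6-C4 has covered 19% of the way to its product bond order, and C9-C8 has covered 22% of the way to its product bond order. On average the two forming bonds stand at 20% of their change in bond order. The blind forecast that the transition state would be early holds: the transition state is early. Turning to the motion across the saddle point, C6-C4 makes up 45% of the stretching of the two forming bonds in the imaginary mode, and C9-C8 makes up 55% of the stretching of the two forming bonds in the imaginary mode.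

Now we need energies. Energies are given in free energy (harmonic, 1 atm) at ωB97M-V/def2-TZVP//B3LYP-D3(BJ)/def2-SVP in the gas phase, unless something else is named, and a barrier is counted from the complex of the two partners. Across the whole step the calculation gives a reaction energy of -81.3 kcal/mol in free energy (harmonic, 1 atm) between the minima at the two ends of the path at ωB97M-V/def2-TZVP//B3LYP-D3(BJ)/def2-SVP in the gas phase. Shaping each partner for the saddle point has its price, and we find 10.7 kcal/mol of electronic energy to distort partner A into its transition-state shape at B3LYP-D3(BJ)/def2-SVP in the gas phase. For the other partner the figure is 6.8 kcal/mol of electronic energy to distort partner B into its transition-state shape at B3LYP-D3(BJ)/def2-SVP in the gas phase. Set against these stands an electronic interaction energy of -10.0 kcal/mol between the two distorted partners at the transition state at B3LYP-D3(BJ)/def2-SVP in the gas phase. One height on the board is a barrier in electronic energy above the separated molecules at B3LYP-D3(BJ)/def2-SVP in the gas phase that comes to 7.4 kcal/mol. The height we came for is a barrier in free energy (harmonic, 1 atm) above the complex of the two partners at ωB97M-V/def2-TZVP//B3LYP-D3(BJ)/def2-SVP in the gas phase that comes to 16.4 kcal/mol. The blind forecast of 11.0 kcal/mol for the barrier in free energy (harmonic, 1 atm) above the complex of the two partners at ωB97M-V/def2-TZVP//B3LYP-D3(BJ)/def2-SVP in the gas phase came out 5.4 kcal/mol too low.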